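Which groups sit on the reacting atoms in `c1cc(/[CH:3]=[CH:7]/[CH2:5][S:6][C:2]#[N:9])ccn1>>c1cc([C@@H:3]([N:9]=[C:2]=[S:6])[CH:7]=[CH2:5])ccn1`? C3 carries the pyridine ring and is joined by a double bond to C7. C5 is the methylene end, bonded to S6, and S6 carries the cyano group of C2 and N9.

As drawn, from left to right, this step is a [3,3]-sigmatropic rearrangement of an allylic cyanate or thiocyanate to an isocyanate or isothiocyanate.

What must change? N9-C3 forms and S6-C5 breaks. C5-C7 rises to a double bond and C7-C3 drops to a single bond, and C2-S6 gains double-bond character while C2-N9 drops from a triple to a double bond. At the transition state the reacting atoms form a ring of six atoms.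

What would one forecast from the drawing alone? The forecaster reasoned that the long, weak carbon-sulfur bond should lower the cost of reaching the cyclic transition state. It expected the pyridine ring on C3 to assist further. The forecaster judged that the isothiocyanate should be the more stable form, with a stronger nitrogen-carbon bond in place of the carbon-sulfur bond. It expected the lost conjugation with the pyridine ring to work against that, so the reaction should release energy but not strongly.

Before any height can be quoted, a sceptic has to ask what is being counted, and from where. Unless something else is named, an energy here is an electronic energy at ωB97M-V/def2-TZVP on geometries from B3LYP-D3(BJ)/def2-SVP in the gas phase and a barrier is counted from the reactant at its lowest located minimum.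

How high is the saddle point on that footing? The calculation finds a barrier that comes to 27.3 kcal/mol in electronic energy above the reactant at its lowest located minimum at ωB97M-V/def2-TZVP//B3LYP-D3(BJ)/def2-SVP in the gas phase. The blind forecast of 23.0 kcal/mol for the barrier in electronic energy above the reactant at its lowest located minimum at ωB97M-V/def2-TZVP//B3LYP-D3(BJ)/def2-SVP in the gas phase proved 4.3 kcal/mol too low.

Is that the only number one may call the barrier? Vibrations have to be asked about next. With zero-point energy included, the step shows a barrier that comes to 26.7 kcal/mol in electronic energy with zero-point energy above the reactant at its lowest located minimum at ωB97M-V/def2-TZVP//B3LYP-D3(BJ)/def2-SVP in the gas phase. Enthalpy comes next, with a barrier that comes to 26.3 kcal/mol in enthalpy above the reactant at its lowest located minimum at ωB97M-V/def2-TZVP//B3LYP-D3(BJ)/def2-SVP in the gas phase.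

The free energy of activation is the difference in free energy between the saddle point and the reactant, the quantity to which a rate constant answers.

What does it come to here? Treating every mode as harmonic, the calculation arrives at a barrier that comes to 28.0 kcal/mol in free energy (harmonic, 1 atm) above the reactant at its lowest located minimum at ωB97M-V/def2-TZVP//B3LYP-D3(BJ)/def2-SVP in the gas phase. And the low modes? Their separate treatment brings a barrier that comes to 27.5 kcal/mol in free energy (low modes after Grimme, 1 atm) above the reactant at its lowest located minimum at ωB97M-V/def2-TZVP//B3LYP-D3(BJ)/def2-SVP in the gas phase. What of the standard state? The other choice of state comes with a barrier that comes to 28.0 kcal/mol in free energy (harmonic, 1 M) above the reactant at its lowest located minimum at ωB97M-V/def2-TZVP//B3LYP-D3(BJ)/def2-SVP in the gas phase, and the low-mode treatment there with a barrier that comes to 27.5 kcal/mol in free energy (low modes after Grimme, 1 M) above the reactant at its lowest located minimum at ωB97M-V/def2-TZVP//B3LYP-D3(BJ)/def2-SVP in the gas phase.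

Where does the step lead?

The path shows a reaction energy of -6.3 kcal/mol in electronic energy between the minima at the two ends of the path at B3LYP-D3(BJ)/def2-SVP in the gas phase.

Its ends also carry a reaction energy of -0.4 kcal/mol in electronic energy between the minima at the two ends of the path at ωB97M-V/def2-TZVP//B3LYP-D3(BJ)/def2-SVP in the gas phase.

The step comes to a reaction energy of -0.6 kcal/mol in electronic energy between the reactant and the product, each at its lowest located minimum at ωB97M-V/def2-TZVP//B3LYP-D3(BJ)/def2-SVP in the gas phase.

The blind forecast of -5.0 kcal/mol for the reaction energy in electronic energy between the reactant and the product, each at its lowest located minimum at ωB97M-V/def2-TZVP//B3LYP-D3(BJ)/def2-SVP in the gas phase proved 4.4 kcal/mol too low.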